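Question: for the fragmentation `[H]/N=[C:5](/[N:7]=[CH:9]\[CH3:6])[C:1](N)=O>>N=[C:5]=[N:7][CH:9]=[CH2:6].N[CH:1]=O`, how does the computed barrier differ among the levels applied to one set of optimised structures?

Answer. At the saddle point the reacting atoms C1, H6, C6, C9, N7 and C5 form a ring of six atoms, and every bond that changes lies in that ring. The reactant `[H]/N=[C:5](/[N:7]=[CH:9]\[CH3:6])[C:1](N)=O` carries a methyl group on C9, and H6 is one of its hydrogens. C9 is doubly bonded to N7, N7 is singly bonded to C5, and C5 bears the carboxamide carbon C1. Going round the ring, C6-H6 breaks and C1-H6 forms, which hands the hydrogen from the methyl carbon to the carbonyl carbon. C1-C5 breaks, so the amide fragment leaves as `NC=O`. In the remaining fragment C6-C9 rises to a double bond, C9-N7 drops to a single bond, and C5-N7 rises to a double bond. The result is `[CH2:6]=[CH:9][N:7]=[C:5]=N`, in which C5 holds two double bonds to nitrogen and a vinyl group sits on N7.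

The drawn structures fix the bonds but say nothing of the energy. How high is the saddle point above the reactant minimum, and what lies between the two end minima? For the convention, what follows is electronic energy at B3LYP-D3(BJ)/def2-SVP in the gas phase wherever nothing else is named, with each barrier counted from the minimum at the reactant end of the path. The optimised structures yield a barrier of 63.5 kcal/mol in electronic energy above the minimum at the reactant end of the path at B3LYP-D3(BJ)/def2-SVP in the gas phase. Across the step the same structures show an 18.0 kcal/mol reaction energy in electronic energy between the minima at the two ends of the path at B3LYP-D3(BJ)/def2-SVP in the gas phase.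

What do the other levels return as single points on these structures? Take the level with the same basis set and the dispersion term left out. Its result is a barrier of 65.1 kcal/mol in electronic energy above the minimum at the reactant end of the path at B3LYP/def2-SVP//B3LYP-D3(BJ)/def2-SVP in the gas phase. Set against the level of the geometries, going from B3LYP-D3(BJ)/def2-SVP to B3LYP/def2-SVP//B3LYP-D3(BJ)/def2-SVP, in electronic energy in the gas phase, raises the barrier, counted from the minimum at the reactant end of the path, by 1.6 kcal/mol. The reaction energy comes out as a 17.0 kcal/mol reaction energy in electronic energy between the minima at the two ends of the path at B3LYP/def2-SVP//B3LYP-D3(BJ)/def2-SVP in the gas phase.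

Next come the two levels with the other basis set. One of them returns a barrier of 68.6 kcal/mol in electronic energy above the minimum at the reactant end of the path at M06-2X/def2-TZVP//B3LYP-D3(BJ)/def2-SVP in the gas phase. In this comparison, going from B3LYP-D3(BJ)/def2-SVP to M06-2X/def2-TZVP//B3LYP-D3(BJ)/def2-SVP, in electronic energy in the gas phase, raises the barrier, counted from the minimum at the reactant end of the path, by 5.1 kcal/mol. Between the end minima it has a 19.0 kcal/mol reaction energy in electronic energy between the minima at the two ends of the path at M06-2X/def2-TZVP//B3LYP-D3(BJ)/def2-SVP in the gas phase.

The remaining level assigns the step a 20.9 kcal/mol reaction energy in electronic energy between the minima at the two ends of the path at ωB97M-V/def2-TZVP//B3LYP-D3(BJ)/def2-SVP in the gas phase. For the saddle point it has a barrier of 70.4 kcal/mol in electronic energy above the minimum at the reactant end of the path at ωB97M-V/def2-TZVP//B3LYP-D3(BJ)/def2-SVP in the gas phase. As for the difference, going from B3LYP-D3(BJ)/def2-SVP to ωB97M-V/def2-TZVP//B3LYP-D3(BJ)/def2-SVP, in electronic energy in the gas phase, raises the barrier, counted from the minimum at the reactant end of the path, by 7.0 kcal/mol.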